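I start with what is drawn: `Clc1ccc([C:6]([O:2][CH2:5][C:7]#[CH:1])=[CH2:8])cc1>>Clc1ccc([C:6](=[O:2])[CH2:8][CH:1]=[C:7]=[CH2:5])cc1`. C6 carries the chlorophenyl ring and the methylene end C8. C6 is also bonded to O2. O2 is bonded to the methylene C5, and C5 sits on the alkyne carbon C7. C1 is the alkyne's far end and bears a hydrogen. The chlorine is on the ring, para to C6.

As drawn, from left to right, this step is a propargyl Claisen-type [3,3]-sigmatropic rearrangement to an allene.

I read the changes off the drawing. C8-C1 forms and O2-C5 breaks. C6-O2 rises to a double bond. C8-C6 drops to a single bond. C5-C7 rises to a double bond. C7-C1 goes from triple to double as drawn. So a carbonyl appears at C6 and O2, and C5, C7 and C1 end up as an allene. That makes C8, C6, O2, C5, C7 and C1 the six atoms of the ring at the transition state.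

What would one expect from these structures alone? The forecaster reasoned that a shift of this kind would pass through one transition state with no intermediate. The forecaster reasoned that the aryl ring on C6 should lower the barrier somewhat. The para chlorine should add little. The alkyne end would have to bend toward C8, and that should cost part of the aryl benefit. The forecaster pictured a somewhat dissociative transition state. O2-C5 should stretch before C8-C1 has contracted much. The aryl group should help that along. Forming the carbonyl should release energy, and that should pull the transition state toward the reactant side. The forecaster concluded that it would be central all the same.

I set those expectations aside. Now the calculation. Energies are given in electronic energy at B3LYP-D3(BJ)/def2-SVP in the gas phase, unless something else is named, and a barrier is counted from the minimum at the reactant end of the path. By bond order is meant the Wiberg bond order in the IAO basis, by charge the IAO charge.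

I put my eye on C8-C1 and O2-C5: at 2% of the stretch of the path in which the bonds change the electronic energy at B3LYP-D3(BJ)/def2-SVP in the gas phase is 12.8 kcal/mol above the minimum at the reactant end of the path, with C8-C1 at 2.62 Å (bond order 0.06), O2-C5 at 1.47 Å (0.88).

Where does the transition state lie? The transition state lies at 39% of the stretch of the path in which the bonds change. The blind forecast that the transition state would be central does not hold: the two forming and breaking bonds have made 35% of their change in bond order at the transition state, on average: by that measure (under 40% early, over 60% late) it is early; where it lies on the way, in per cent of the stretch, is another measure.

How high is it? The calculation offers a barrier of 27.3 kcal/mol in electronic energy above the minimum at the reactant end of the path at ωB97M-V/def2-TZVP//B3LYP-D3(BJ)/def2-SVP in the gas phase. Beside it stands a barrier of 22.0 kcal/mol in electronic energy above the minimum at the reactant end of the path at B3LYP-D3(BJ)/def2-SVP in the gas phase. The blind forecast of 27.0 kcal/mol for the barrier in electronic energy above the minimum at the reactant end of the path at B3LYP-D3(BJ)/def2-SVP in the gas phase was 5.0 kcal/mol too high.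

How many stages does the path have? The blind forecast that the path would run in one stage holds: the path runs in one stage.

Do the two bonds change together or one after the other? The forecast that O2-C5 would change before C8-C1 along the path has the numbers leaning against it: the bond orders given next put C8-C1 ahead, though not by enough on every measure for a firm call.

I go back to C8-C1 and O2-C5 once more: at 49% of the stretch of the path in which the bonds change the electronic energy at B3LYP-D3(BJ)/def2-SVP in the gas phase is 20.2 kcal/mol above the minimum at the reactant end of the path, with C8-C1 at 1.93 Å (bond order 0.58), O2-C5 at 1.72 Å (0.54). At 49% of that stretch the path is not yet at its end: the energy there lies 50.0 kcal/mol above the minimum at the product end of the path. The step closes with a reaction energy in electronic energy between the minima at the two ends of the path at B3LYP-D3(BJ)/def2-SVP in the gas phase that comes to -29.8 kcal/mol.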